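`N[C:4]1=[C:5](O)C[O:6][C:7]1=[O:3]`

Student: In this ring opening, which of the two bonds to O6 changes first, and where on the path does the top of the barrier lie?

Tutor: Let us begin at the reactant end, with every bond still as drawn. The reactant is `N[C:4]1=[C:5](O)C[O:6][C:7]1=[O:3]`. It is a ring of five atoms. C7 carries the carbonyl oxygen O3 and is bonded to the ring oxygen O6 on one side and to C4 on the other side. C4 bears the amino group and is joined by a double bond to C5, which bears the hydroxyl group. A methylene group links C5 to O6 and closes the ring.

Now the product, `N[C:4](=[C:7]=[O:3])[C@@:5]1(O)C[O:6]1`. O6 has left C7 and sits on C5. So C7-O6 breaks and C5-O6 forms. The methylene group stays bonded to both C5 and O6, so the new bond closes a ring of three atoms. On the other side, C5-C4 drops to a single bond and C7-C4 rises to a double bond. C7 then holds two double bonds, one to C4 and one to O3. The reacting atoms C4, C5, O6 and C7 form a ring of four atoms in the transition state.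

That leaves your questions open. Do the two bonds to O6 change together or one after the other? Where does the transition state lie? How high is the barrier?

Two conventions are needed for the walk along the path. For the energies, what follows is electronic energy at B3LYP-D3(BJ)/def2-SVP in the gas phase wherever nothing else is named, with each barrier counted from the minimum at the reactant end of the path. For the bonds, the bond orders are of Wiberg's kind, in the IAO basis.

Look at O6 and its two carbon partners close to the start of the stretch: at 3% of the stretch of the path in which the bonds change the electronic energy at B3LYP-D3(BJ)/def2-SVP in the gas phase is 25.8 kcal/mol above the minimum at the reactant end of the path, with C5-O6 at 2.20 Å (bond order 0.03), C7-O6 at 1.53 Å (0.85).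

Keep your eye on the same two distances and the same two bond orders, and move on to a point beyond the top of the path. There, at 74% of that stretch the energy is 66.0 kcal/mol, with C5-O6 at 1.69 Å (bond order 0.62), C7-O6 at 2.25 Å (0.16).

Set the two points side by side yourself and read what each bond has done between them. As for the sequence, along the path C5-O6 lags behind C7-O6.

Where is the top? On this path the transition state comes at 63% of the stretch of the path in which the bonds change.

How high is it? For the path itself the calculation gives a barrier of 67.8 kcal/mol in electronic energy above the minimum at the reactant end of the path at B3LYP-D3(BJ)/def2-SVP in the gas phase. On the same geometries, the second calculation gives a barrier of 69.8 kcal/mol in electronic energy above the minimum at the reactant end of the path at ωB97M-V/def2-TZVP//B3LYP-D3(BJ)/def2-SVP in the gas phase.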